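Look at this reaction with me: `C[C:10]#[N+:4][C-:1](c1ccoc1)[CH:9]=[C:8](C)[CH3:7]>>C/[CH:10]=[N:4]/[C:1](c1ccoc1)=[CH:9]\[C:8](C)=[CH2:7]`. Start on the left. C10 is the nitrile carbon, and it carries a methyl group. N4 stands between C10 and C1, with the positive formal charge on N4 and the negative one on C1. What sits on C1? A furan ring and a vinyl group, whose carbons are C9 and C8. C8 carries two methyl groups, and one of them is C7, the carbon that holds H7.

Now read the right side. C10 bears the former H7 beside its methyl group. So H7-C10 forms and H7-C7 breaks. C7-C8 rises to a double bond, C9-C1 rises to a double bond, C8-C9 drops to a single bond, and N4-C10 drops from a triple to a double bond. The step drawn here, read from left to right, is a [1,6] shift of hydrogen from a methyl group, cis to the dipole on the far carbon of the vinyl group, to the nitrile carbon of a C-vinyl nitrile ylide, giving a 2-azatriene.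

How high is the barrier? And when one saddle point can be quoted in several kinds of energy and at several levels, which number do you mean? We need a convention for a start: energies are given in electronic energy at ωB97M-V/def2-TZVP//B3LYP-D3(BJ)/def2-SVP in the gas phase and a barrier is counted from the reactant at its lowest located minimum, unless something else is named. The calculation then places the step at a barrier of 14.8 kcal/mol at ωB97M-V/def2-TZVP//B3LYP-D3(BJ)/def2-SVP in the gas phase, in electronic energy, above the reactant at its lowest located minimum.

Now walk through the kinds of energy. Add zero-point energy and you have a barrier of 12.4 kcal/mol at ωB97M-V/def2-TZVP//B3LYP-D3(BJ)/def2-SVP in the gas phase, in electronic energy with zero-point energy, above the reactant at its lowest located minimum. Enthalpy comes next, with a barrier of 11.6 kcal/mol at ωB97M-V/def2-TZVP//B3LYP-D3(BJ)/def2-SVP in the gas phase, in enthalpy, above the reactant at its lowest located minimum.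

What about free energy? The free energy of activation is the difference in Gibbs free energy between the saddle point and the reactant, the quantity that enters a rate expression. Here you find a barrier of 13.9 kcal/mol at ωB97M-V/def2-TZVP//B3LYP-D3(BJ)/def2-SVP in the gas phase, in free energy (harmonic, 1 atm), above the reactant at its lowest located minimum. Give the low modes their own treatment and you get a barrier of 13.3 kcal/mol at ωB97M-V/def2-TZVP//B3LYP-D3(BJ)/def2-SVP in the gas phase, in free energy (low modes after Grimme, 1 atm), above the reactant at its lowest located minimum. The other standard state comes with a barrier of 13.9 kcal/mol at ωB97M-V/def2-TZVP//B3LYP-D3(BJ)/def2-SVP in the gas phase, in free energy (harmonic, 1 M), above the reactant at its lowest located minimum. With both changes in place, you have a barrier of 13.3 kcal/mol at ωB97M-V/def2-TZVP//B3LYP-D3(BJ)/def2-SVP in the gas phase, in free energy (low modes after Grimme, 1 M), above the reactant at its lowest located minimum.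

Repeat the walk at the level of the geometries. For zero-point energy, going from electronic energy to electronic energy with zero-point energy at B3LYP-D3(BJ)/def2-SVP in the gas phase lowers the barrier, counted from the reactant at its lowest located minimum, by 2.4 kcal/mol. For enthalpy, going from electronic energy to enthalpy at B3LYP-D3(BJ)/def2-SVP in the gas phase lowers the barrier, counted from the reactant at its lowest located minimum, by 3.2 kcal/mol. For the harmonic treatment, going from electronic energy to free energy (harmonic, 1 atm) at B3LYP-D3(BJ)/def2-SVP in the gas phase moves the barrier, counted from the reactant at its lowest located minimum, by 0.9 kcal/mol: the two values count as about the same. For the low modes, going from electronic energy to free energy (low modes after Grimme, 1 atm) at B3LYP-D3(BJ)/def2-SVP in the gas phase lowers the barrier, counted from the reactant at its lowest located minimum, by 1.5 kcal/mol. At the other standard state, going from electronic energy to free energy (harmonic, 1 M) at B3LYP-D3(BJ)/def2-SVP in the gas phase moves the barrier, counted from the reactant at its lowest located minimum, by 0.9 kcal/mol: the two values count as about the same. With the low modes there too, going from electronic energy to free energy (low modes after Grimme, 1 M) at B3LYP-D3(BJ)/def2-SVP in the gas phase lowers the barrier, counted from the reactant at its lowest located minimum, by 1.5 kcal/mol.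

Now keep the geometries and change the level. What does each one give? The barrier in electronic energy above the reactant at its lowest located minimum in the gas phase, always with the saddle point and the minima on both sides as optimised at B3LYP-D3(BJ)/def2-SVP, comes to 11.3 kcal/mol at B3LYP-D3(BJ)/def2-SVP, 11.5 kcal/mol at B3LYP-D3(BJ)/6-31G(d), 13.9 kcal/mol at M06-2X/6-31G(d), 14.0 kcal/mol at ωB97X-D/def2-TZVP and 14.8 kcal/mol at ωB97M-V/def2-TZVP. Take the shifts one at a time. Begin with the same functional: going from B3LYP-D3(BJ)/def2-SVP to B3LYP-D3(BJ)/6-31G(d)//B3LYP-D3(BJ)/def2-SVP, in electronic energy in the gas phase, moves the barrier, counted from the reactant at its lowest located minimum, by 0.2 kcal/mol: the two values count as about the same. Then, going from B3LYP-D3(BJ)/def2-SVP to M06-2X/6-31G(d)//B3LYP-D3(BJ)/def2-SVP, in electronic energy in the gas phase, raises the barrier, counted from the reactant at its lowest located minimum, by 2.6 kcal/mol. And then, going from B3LYP-D3(BJ)/def2-SVP to ωB97X-D/def2-TZVP//B3LYP-D3(BJ)/def2-SVP, in electronic energy in the gas phase, raises the barrier, counted from the reactant at its lowest located minimum, by 2.7 kcal/mol.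

Where does the step lead? To the structure on the right. The step has a reaction energy of -18.0 kcal/mol at B3LYP-D3(BJ)/def2-SVP in the gas phase, in electronic energy, between the minima at the two ends of the path. It also has a reaction energy of -23.9 kcal/mol at ωB97M-V/def2-TZVP//B3LYP-D3(BJ)/def2-SVP in the gas phase, in electronic energy, between the minima at the two ends of the path.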